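Two bonds form in `CO[CH:9]=[C:7]=O.CCC(C)=[C:8]=[O:4]>>CC/C(C)=[C:8]1/[C@@H:9](OC)[C:7](=O)[O:4]1`: C9-C8 and C7-O4, while C9-C7 drops to a single bond and C8-O4 drops to a single bond. No atom leaves, and every atom of the two reactants stands in the one product. One reactant, `CO[CH:9]=[C:7]=O`, is methoxyketene. Its end carbon C9 carries a hydrogen and the methoxy group, attached through the methoxy oxygen, and has a double bond to the central carbon C7. C7 in turn has a double bond to an oxygen atom that bears no label. The other reactant, `CCC(C)=[C:8]=[O:4]`, is ethylmethylketene. Its central carbon C8 has a double bond to the oxygen O4 on one side. On the other side it has a double bond to an unlabelled end carbon, which bears an ethyl group and a methyl group. The product `CC/C(C)=[C:8]1\[O:4][C:7](=O)[C@@H:9]1OC` holds a four-membered ring of three carbons and one oxygen. Going round this ring, C8 stands next to C9, C9 next to C7, C7 next to O4, and O4 next to C8. C7 keeps its own oxygen as a carbonyl oxygen outside the ring, so C7 is the carbonyl carbon of a cyclic ester, and O4 is the ring oxygen of that ester. C9 is now a ring carbon with four single bonds; it has kept its hydrogen and its methoxy group, and it is a stereocentre, drawn with one configuration. C8 carries no hydrogen; it is bonded to O4 and C9 inside the ring, and its double bond to the unlabelled carbon now lies outside the ring. The ethyl and methyl groups stay on that unlabelled carbon, at the far end of this double bond.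

30 reactions that we have computed ourselves make up a card of this reaction's class: each, as drawn, a [2+2] cycloaddition of two ketenes to a 4-alkylidene beta-lactone (the diketene type), each with a path that joins its two ends; all of them pair ketene or a monosubstituted ketene with a disubstituted ketene, come from parent structures in which the group on the end carbon of one ketene and the second group, beside methyl, on the end carbon of the other are varied, and have 11 to 14 non-hydrogen atoms in all; of this reaction the same holds, and the card was counted without it. At ωB97M-V/def2-TZVP//B3LYP-D3(BJ)/def2-SVP in the gas phase, all energies are electronic; a barrier counts from the separated molecules. The card's median barrier, 16.6 kcal/mol, serves as the estimate for this reaction; eight of ten of the card's barriers lie between 10.9 kcal/mol and 21.1 kcal/mol. As an estimate for a member left out, the median of the others has a mean absolute error of 3.7 kcal/mol; for 33% of the members it lies within two kcal/mol. This reaction's barrier from the calculation itself is 15.6 kcal/mol. That lies inside the span of the card's middle eight tenths. The estimate missed by 1.0 kcal/mol, too high; that is smaller than the card's mean error of 3.7 kcal/mol. At the saddle point, for C9-C8 eight of ten of the card's reactions have 1.65 Å to 2.11 Å; their median, the estimate, is 1.90 Å, and the calculation gives 2.04 Å, 0.14 Å from it; for C7-O4 eight of ten of the card's reactions have 2.09 Å to 2.48 Å; their median, the estimate, is 2.38 Å, and the calculation gives 2.16 Å, 0.22 Å from it. C7-O4 is the longer of the two forming bonds in the card's estimate and in the calculation alike. By how far its bonds have changed, this is an early transition state.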